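I start at the reactant end. Two molecules stand left of the arrow, and I read them atom by atom. One is `C=C/[CH:4]=[N+:7](/C)[CH2-:9]`. Its centre is N7, with a formal plus charge and three neighbours. N7 carries a methyl group. C4 is joined to N7 by a double bond, and C9 is joined to N7 by a single bond. C9 is a methylene end with a formal minus charge. C4 carries a vinyl group. The other molecule is `FC(F)(F)[CH:8]=[CH2:6]`. Its double bond joins C8 and C6. C8 carries the trifluoromethyl group, and C6 is a methylene end. That makes four carbon atoms to watch: C4 and C9 on one molecule, C8 and C6 on the other.

The step drawn here, read from left to right, is a 1,3-dipolar cycloaddition of an azomethine ylide to an alkene.

Now I map the atoms. The drawn product is `C=C[C@@H:4]1[N:7](C)[CH2:9][CH2:6][C@H:8]1C(F)(F)F`. I walk round its ring: N7, C9, C6, C8, C4, and back to N7. That is a ring of five atoms. So the pairing is fixed. C4-C8 forms, and C9-C6 forms. Those are the two new bonds. C4-N7 drops to a single bond. C8-C6 drops to a single bond. N7 and C9 carry no formal charge in the drawn product. The vinyl group stays on C4, the trifluoromethyl group stays on C8, and the methyl group stays on N7. I commit to that map. The path I follow has an endo transition state, with the reacting atoms in a ring of five atoms.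

I need one term for the bonds. By bond order is meant the Wiberg bond order in the IAO basis.

What is still open? How many stages does the path have? Where on the stretch of bond change does the transition state lie? How high is it? How long are C4-C8 and C9-C6 at the points I pick, and what are their bond orders?

Now I fix the energy scale. What follows is electronic energy at B3LYP-D3(BJ)/def2-SVP in the gas phase wherever nothing else is named, with each barrier counted from the complex of the two partners.

I take the shape of the path next. In the calculation, the path has a single stage. Now I place the saddle point. The transition state lies at 25% of the stretch of the path in which the bonds change. How far have the bond changes come there? Judged by how far the bond changes have come, the transition state is early. How high does it stand? The climb comes out as a barrier in electronic energy above the complex of the two partners at B3LYP-D3(BJ)/def2-SVP in the gas phase that comes to 2.1 kcal/mol. Beside it I set a barrier in electronic energy above the complex of the two partners at ωB97M-V/def2-TZVP//B3LYP-D3(BJ)/def2-SVP in the gas phase that comes to 3.0 kcal/mol.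

Now the atoms on the stretch itself. I look at the gap between C4 and C8, and the gap between C9 and C6, at one point of the path. 25% into the stretch of the path in which the bonds change, the electronic energy at B3LYP-D3(BJ)/def2-SVP in the gas phase stands at 2.1 kcal/mol above the complex of the two partners; C4-C8 is 2.63 Å long (bond order 0.18), C9-C6 is 2.35 Å long (0.30).

Next I stay with those two pairs of atoms and go to the close of the stretch. The ring of the drawn product needs both pairs bonded, so these are the two lengths to read again, with their bond orders. 100% into that stretch the energy stands at -40.7 kcal/mol; C4-C8 is 1.74 Å long (bond order 0.87), C9-C6 is 1.57 Å long (0.97). The point at 100% of that stretch is not the path's end: its energy stands 10.2 kcal/mol above the minimum at the product end of the path. The whole step carries a reaction energy of -50.9 kcal/mol in electronic energy between the minima at the two ends of the path at B3LYP-D3(BJ)/def2-SVP in the gas phase. For steps of this kind the more reliable ωB97M-V/def2-TZVP puts the reaction energy about 9 kcal/mol lower than B3LYP-D3(BJ)/def2-SVP does, which would make it about -60 kcal/mol for this step.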